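In `c1cncc([C@H:6]2[N:4]=[CH:9][CH2:7]2)c1>>c1cncc(/[CH:6]=[N:4]\[CH:9]=[CH2:7])c1` the reacting atoms are C6, N4, C9 and C7, and one of them bears a substituent other than hydrogen: C6, which holds a pyridine ring beside its one hydrogen. That ring is joined to C6 at the position meta to the pyridine nitrogen, so two ring carbons separate that nitrogen from C6. N4 carries no substituent at all; its two neighbours are C6 and C9. C9 bears one hydrogen, and C7 is a methylene carbon with two hydrogens. C6 is also the stereocentre of the reactant, drawn with one defined configuration.

The reactant `C1=N[C@H](c2cccnc2)C1` contains a four-membered ring of three carbons and one nitrogen, with one double bond in it, and the pyridine ring hangs on that ring as its only substituent. The product `C=C/N=C\c1cccnc1` keeps the pyridine ring as its one ring and is otherwise an open chain.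

As drawn, from left to right, this step is a four-electron ring opening of a 1-azetine.

Reading the drawing from left to right, the account of the step runs around the four atoms named above. C7-C6 breaks. C7-C9 rises to a double bond. N4-C6 rises to a double bond. C9-N4 drops to a single bond. The chain that is left runs C6, N4, C9, C7 in that order, and every atom in it keeps the neighbours it had in the ring, apart from the pair C6 and C7. N4 has two neighbours on each side of the arrow, and its double bond has moved from the C9 side to the C6 side. C6 ends as the imine carbon, with the pyridine ring and its hydrogen in place. C7 ends as the terminal methylene of a vinyl group on N4. No hydrogen changes its atom, and no bond of the pyridine ring stands among those that change. In the reactant the double bond of the ring is separated from the pyridine ring by C6; in the product the N4-C6 double bond stands directly on the pyridine ring. The product has no stereocentre at C6, and its double bond is drawn with the pyridine ring and C9 cis to each other.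

Counted from the minimum at the reactant end of the path, the energies are electronic, at B3LYP-D3(BJ)/def2-SVP in the gas phase; how far a bond has come is measured by the share made of its change in Wiberg bond order from end to end of the path. 34.4 kcal/mol is the barrier, -7.2 kcal/mol the reaction energy. The saddle point in numbers: C7-C6 2.16 Å (bond order 0.53). 47%: so far the breaking bond has come at the saddle point; over 284 steps of the class, computed alike, the median is 46%, and the middle eight tenths run from 44% to 50%: this step lies inside that span. Of these steps the half with a reaction energy of -6.2 kcal/mol or under has its saddle points at a median of 45%, the other half at 47%: in this class the bonds have come less far at the saddle points of the more downhill steps; this step is of the more downhill half. Its class beside two others computed alike, in the order of their median reaction energies; each gives that median and the median of how far the bonds have come at the saddle points: 46 steps of the kind a 1,3-dipolar cycloaddition of a nitrile ylide to an alkyne: -91.5 kcal/mol, 16%; 90 steps of the kind a Wolff rearrangement: -23.2 kcal/mol, 40%; this step's own class, 284 steps: -6.2 kcal/mol, 46%. Eight of ten or more of the steps of this step's class keep within 4 points of its median; allow for as much on a next step of the class; less far the more downhill that next step is. At the more reliable ωB97M-V/def2-TZVP the median reaction energy for the Wolff rearrangement would be about -33 kcal/mol in place of -23.2 kcal/mol.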